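Notes to self on this step: `[CH3:5][OH:6].C/[N:1]=[CH:4]/CC1CCCC1>>[CH2:5]=[O:6].C[NH:1][CH2:4]CC1CCCC1`.

The forecaster's first thought on seeing these structures: the two sides should roughly balance. It reasoned that oxidising the alcohol would cost about what reducing the imine would gain. With the two sides that even, the transition state should sit near the middle of the path. The forecaster argued that neither molecule had an activating group. It reasoned that the step would have to stretch a carbon-hydrogen bond and an oxygen-hydrogen bond at once, with no catalyst to help. The forecaster judged the barrier from that price. The forecaster guessed a length for H5-C5 and a length for H6-N1 at the transition state. It reasoned that nitrogen would take up a proton readily and that charge developing at oxygen would help H5 leave.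

The step drawn here, read from left to right, is an uncatalysed transfer of two hydrogens from an alcohol to an imine.

Partner A is `[CH3:5][OH:6]`, which bears C5, H5, O6 and H6, and partner B is `C/[N:1]=[CH:4]/CC1CCCC1`, which bears N1 and C4.

Now the structures as drawn. C5 bears H5 and O6, and O6 bears H6. N1 is double-bonded to C4 and carries a methyl group. C4 carries a methylene group that leads to a cyclopentane ring. Neither side has a formal charge. H5 goes from C5 to C4, and H6 goes from O6 to N1. C5-O6 rises to a double bond and C4-N1 drops to a single bond. The methyl group and the ring are drawn alike on both sides.

Next, the saddle point. The calculation locates it with a single imaginary frequency of 998i cm-1, and along the path the bonds change in one stage. Which bonds carry that motion? Of the stretching of the four forming and breaking bonds in the imaginary mode, O6-H6 makes up 35%, and of the stretching of the four forming and breaking bonds in the imaginary mode, H5-C4 makes up 31%.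

Take H6 and its journey from oxygen to nitrogen. The optimised path has an O6-H6 distance of 0.98 Å at the reactant end of the path and then an O6-H6 distance of 1.40 Å at the transition state. On the nitrogen side, the transition state has an H6-N1 distance of 1.13 Å. The forecast of 1.25 Å for H6-N1 is 0.12 Å longer than the calculated value. Then comes an H6-N1 distance of 1.02 Å at the product end of the path.

Now H5, the hydrogen that moves between the two carbons. The computed path opens with an H5-C5 distance of 1.11 Å at the reactant end of the path, and the transition state has an H5-C5 distance of 1.28 Å at the transition state. The forecast of 1.35 Å for H5-C5 is 0.07 Å longer than the calculated value and counts as a hit. On the receiving carbon, the transition state has an H5-C4 distance of 1.53 Å, and then comes an H5-C4 distance of 1.12 Å at the product end of the path.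

How far has each bond come? The charges are IAO charges and the bond orders are of Wiberg's kind, in the IAO basis, at B3LYP-D3(BJ)/def2-SVP. The bond order of H5-C4 at the transition state, 0.33, is smaller than that of H6-N1, 0.63, and the bond order of H5-C5 at the transition state, 0.60, is larger than that of O6-H6, 0.26. The carbon-oxygen and carbon-nitrogen bonds show a bond order of 1.33 for C5-O6 at the transition state and a bond order of 1.40 for C4-N1. H5-C5 stands at 38% of its change in bond order, and H5-C4 stands at 35% of its change in bond order. O6-H6 stands at 67% of its change in bond order, and H6-N1 stands at 66% of its change in bond order. Across the four bonds the calculation has a synchronicity of 0.81 at the transition state. The four forming and breaking bonds have made 51% of their change in bond order on average at the transition state. The blind forecast that the transition state would be central holds: this is a central transition state.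

On to the energetics. Barriers are counted from the separated molecules; unless something else is named they are given in electronic energy, in the gas phase, at ωB97M-V/def2-TZVP//B3LYP-D3(BJ)/def2-SVP. Comparing the two sides of the drawn equation gives a 1.4 kcal/mol reaction energy in electronic energy between the separate, relaxed molecules of the two sides at ωB97M-V/def2-TZVP//B3LYP-D3(BJ)/def2-SVP in the gas phase.

What goes into the climb? The 66.9 kcal/mol of electronic energy to distort partner A, the 10.5 kcal/mol of electronic energy to distort partner B and the electronic interaction energy of -58.3 kcal/mol between them add up to the barrier of 19.1 kcal/mol in electronic energy above the separated molecules at B3LYP-D3(BJ)/def2-SVP in the gas phase. The electronic distortion energy of partner B at B3LYP-D3(BJ)/def2-SVP in the gas phase, 10.5 kcal/mol, is smaller than that of partner A, 66.9 kcal/mol.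

Two continuum media make a quick check on the medium. Going from the gas phase to a conductor-like polarizable continuum model of acetonitrile at B3LYP-D3(BJ)/def2-SVP, in electronic energy, raises the barrier, counted from the separated molecules, by 1.1 kcal/mol. Going from the gas phase to the SMD (solvation model based on density) continuum model of toluene at B3LYP-D3(BJ)/def2-SVP, in electronic energy, moves the barrier, counted from the separated molecules, by 0.0 kcal/mol, which counts as about the same.

Last, the same geometries across the levels of theory. The barrier in electronic energy above the separated molecules in the gas phase, always with the saddle point and the minima on both sides as optimised at B3LYP-D3(BJ)/def2-SVP, comes to 19.1 kcal/mol at B3LYP-D3(BJ)/def2-SVP, 21.6 kcal/mol at B3LYP-D3(BJ)/6-31G(d), 27.7 kcal/mol at ωB97X-D/6-311+G(d,p), 23.3 kcal/mol at ωB97X-D/def2-SVP and 29.9 kcal/mol at ωB97M-V/def2-TZVP. The blind forecast of 35.0 kcal/mol for the barrier in electronic energy above the separated molecules at ωB97M-V/def2-TZVP//B3LYP-D3(BJ)/def2-SVP in the gas phase lies 5.1 kcal/mol over the calculated value.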